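A: Start with the drawn structures: `C=[C:6]([O:8]C)[C@H:5](C)[O:7]N>>C=[C:6]([O:7]N)[C@@H:5](C)[O:8]C`. C6 carries a methylene end, joined by a double bond, and the methoxy oxygen O8. Its neighbour C5 carries a methyl group, a hydrogen and the aminooxy oxygen O7.

B: Which bonds have to change?

A: C5-O8 and C6-O7 form, while C5-O7 and C6-O8 break. The two oxygens trade carbons, and the reacting atoms form a ring of four atoms at the transition state.

B: We will need a measure of how far each bond gets.

A: For what follows, charges are IAO charges and bond orders are Wiberg bond orders in the IAO basis, at B3LYP-D3(BJ)/def2-SVP.

B: Then what would the structures alone lead one to expect?

A: The forecaster reasoned that the two old carbon-oxygen bonds must both be broken in large part at the same moment, with each oxygen bridging C5 and C6. It argued that no ion pair would be viable to offer charge stabilization. It concluded that the exchange would be expensive.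

B: And the two bonds to O8?

A: The forecaster reasoned that the bond to the planar vinylic carbon C6 would still be shorter than the new bond to the tetrahedral C5. It expected the new bond to approach from a longer distance and to be less developed. It concluded that the breaking bond would have lost more bond order than the forming bond had gained, and that C6-O8 would be further along.

B: Where do the four bonds begin and end?

A: The breaking bonds start from a C5-O7 distance of 1.42 Å at the reactant end of the path and a C6-O8 distance of 1.37 Å. The new bonds settle at a C5-O8 distance of 1.41 Å at the product end of the path and a C6-O7 distance of 1.38 Å.

B: And at the saddle point?

A: The optimised structure has 1.91 Å for C5-O8 and 2.03 Å for C6-O7 and 1.99 Å for C5-O7 and 1.94 Å for C6-O8 at the transition state. The forecast of 2.05 Å for C5-O8 is 0.14 Å longer than the calculated value and counts as a hit. On the other bond to O8, the forecast of 1.90 Å for C6-O8 is 0.04 Å shorter than the calculated value and counts as a hit.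

B: How far has each bond come there?

A: C5-O8 has covered 39% of the way to its product bond order, and C6-O8 has covered 67% of the way to its product bond order. The blind forecast that C6-O8 would be further along than C5-O8 at the transition state holds: at the transition state, C6-O8 is further along than C5-O8. Around O7, C5-O7 has covered 67% of the way to its product bond order at the transition state, and C6-O7 has covered 27% of the way to its product bond order.

B: Where does that put the saddle point between the two ends?

A: The four forming and breaking bonds have made 50% of their change in bond order on average, and the transition state is central.

B: What about the sequence along the path?

A: Along the path the bonds change in one stage. In the calculation, along the path C6-O8 changes before C5-O8, and along the path C5-O7 changes before C6-O7.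

B: How high is the climb?

A: Here energies are given in electronic energy at ωB97M-V/def2-TZVP//B3LYP-D3(BJ)/def2-SVP in the gas phase, unless something else is named, and a barrier is counted from the minimum at the reactant end of the path. The climb comes out as a barrier of 99.9 kcal/mol in electronic energy above the minimum at the reactant end of the path at ωB97M-V/def2-TZVP//B3LYP-D3(BJ)/def2-SVP in the gas phase. The blind forecast of 48.0 kcal/mol for the barrier in electronic energy above the minimum at the reactant end of the path at ωB97M-V/def2-TZVP//B3LYP-D3(BJ)/def2-SVP in the gas phase lies 51.9 kcal/mol under the calculated value.

B: Where does the step end?

A: The two ends of the path are linked by a reaction energy in electronic energy between the minima at the two ends of the path at ωB97M-V/def2-TZVP//B3LYP-D3(BJ)/def2-SVP in the gas phase that comes to -0.1 kcal/mol.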